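The diene `O=[N+]([O-])/[CH:3]=[CH:9]/[CH:6]=[CH2:7]` carries a nitro group on C3, and its other end, C7, is a bare methylene end. The aldehyde partner comes in two forms: `c1cc(C[CH:2]=[O:1])ccn1` has a methylene group on the carbonyl carbon C2, and that methylene group bears a 4-pyridyl ring; `CN(C)C(=O)C[CH:2]=[O:1]` has the same methylene group on C2, and there it bears a dimethylcarbamoyl group. The reaction of the 4-pyridyl member is drawn as `O=[N+]([O-])/[CH:3]=[CH:9]/[CH:6]=[CH2:7].c1cc(C[CH:2]=[O:1])ccn1>>O=[N+]([O-])[C@H:3]1[CH:9]=[CH:6][CH2:7][C@H:2](Cc2ccncc2)[O:1]1`, and that of the dimethylcarbamoyl member as `O=[N+]([O-])/[CH:3]=[CH:9]/[CH:6]=[CH2:7].CN(C)C(=O)C[CH:2]=[O:1]>>CN(C)C(=O)C[C@H:2]1[CH2:7][CH:6]=[CH:9][C@H:3]([N+](=O)[O-])[O:1]1`. Two bonds form, C7-C2 and C3-O1, and a six-membered ring closes through C3, C9, C6, C7, C2 and O1. C2-O1 drops to a single bond, C7-C6 drops to a single bond, C9-C3 drops to a single bond, and C6-C9 rises to a double bond. The one change stands on the carbon next to C2, an atom that gains a bond, and on no reacting atom itself.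

The forecaster reasoned that O1 would attack C3 as the nucleophilic end of the aldehyde. It thought that both groups would pull on that oxygen only weakly through the methylene spacer. The forecaster judged that the inductive pull of the dimethylcarbamoyl group would be somewhat stronger and would make O1 a poorer nucleophile. That pull should raise the barrier a little. The forecaster pictured the flat 4-pyridyl ring lying over the diene for a small gain in dispersion. The forecaster expected the 4-pyridyl member to have the lower barrier by a small margin.

Energies are given in electronic energy at ωB97M-V/def2-TZVP//B3LYP-D3(BJ)/def2-SVP in the gas phase and a barrier is counted from the separated molecules, unless something else is named. On the order of the two barriers, the blind forecast that the 4-pyridyl member would have the lower barrier does not hold: the barrier in electronic energy above the separated molecules at ωB97M-V/def2-TZVP//B3LYP-D3(BJ)/def2-SVP in the gas phase for the dimethylcarbamoyl member, 23.2 kcal/mol, is lower than that for the 4-pyridyl member, 26.1 kcal/mol. The blind forecast of 1.5 kcal/mol for the gap by which the 4-pyridyl member would lie below the other, both barriers taken in electronic energy above the separated molecules at ωB97M-V/def2-TZVP//B3LYP-D3(BJ)/def2-SVP in the gas phase, came out 4.4 kcal/mol too large. In the calculation, the barrier in electronic energy above the separated molecules at ωB97M-V/def2-TZVP//B3LYP-D3(BJ)/def2-SVP in the gas phase of the 4-pyridyl member lies 2.9 kcal/mol above that of the dimethylcarbamoyl member.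

At the transition state of each member the reacting atoms form a ring of six atoms, and the shape is exo. The bond to ask about next is C7-C2, the forming bond that ends at C2, and beside it C3-O1, the forming bond that ends at O1. Bond orders are Wiberg bond orders in the IAO basis, at B3LYP-D3(BJ)/def2-SVP. For these two bonds, the two members are about the same in the mean share of their change in bond order that the two forming bonds have made, the share of its change in bond order that C7-C2 has made, the share of its change in bond order that C3-O1 has made and the synchronicity, all at the transition state. Along the path, the transition state is central in both members. The step ends in the ring `O=[N+]([O-])[C@H]1C=CC[C@H](Cc2ccncc2)O1` for the 4-pyridyl member and `CN(C)C(=O)C[C@H]1CC=C[C@H]([N+](=O)[O-])O1` for the dimethylcarbamoyl member, and the reaction energy in electronic energy between the separate, relaxed molecules of the two sides at ωB97M-V/def2-TZVP//B3LYP-D3(BJ)/def2-SVP in the gas phase for the dimethylcarbamoyl member, -33.3 kcal/mol, and that for the 4-pyridyl member, -33.2 kcal/mol, are about the same. Last comes the same pair at the level of the geometries: the barrier in electronic energy above the separated molecules at B3LYP-D3(BJ)/def2-SVP in the gas phase for the 4-pyridyl member, 20.3 kcal/mol, is higher than that for the dimethylcarbamoyl member, 16.2 kcal/mol.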